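In `Brc1ccc(-c2c[c:1]([O:8][CH2:5][CH:6]=[CH2:7])[cH:11][cH:3][cH:2]2)cc1>>Brc1ccc(C2=C[C:1](=[O:8])[C@H:11]([CH2:7][CH:6]=[CH2:5])[CH:3]=[CH:2]2)cc1`, the ring carbon C1 carries the ether oxygen O8, and O8 carries the allyl chain C5, C6, C7, with the double bond between C6 and C7. C11 stands next to C1 and bears a hydrogen; C3, on its other side, also bears one and is bonded to C2. The bromophenyl group sits on neither of these atoms: it is attached to the ring carbon beyond C2, opposite C11.

The drawn product `[CH2:5]=[CH:6][CH2:7][C@@H:11]1[CH:3]=[CH:2]C(c2ccc(Br)cc2)=C[C:1]1=[O:8]` shows what must change. C11-C7 forms and O8-C5 breaks. C1-O8, C5-C6 and C3-C2 each rise to a double bond, while C6-C7, C11-C1 and C11-C3 each drop to a single bond. C11 ends up carrying its hydrogen and the allyl chain, now bound through C7. The six-membered carbon ring stays closed, with a ketone at C1.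

The saddle point of this step and the minima on both sides were optimised at B3LYP-D3(BJ)/def2-SVP. At that saddle point six of the eight labelled atoms, C1, O8, C5, C6, C7 and C11, form a ring of boat shape, with C11-C3 and C3-C2 outside it. Each further level is a single point on those structures. How high is the barrier at each level? How far does the number differ from one level to another? The level is B3LYP-D3(BJ)/def2-SVP in the gas phase and the energies are given in electronic energy, unless something else is named; a barrier is counted from the reactant at its lowest located minimum.

Two of the further levels share a functional and differ in basis set. For the first of them, going from B3LYP-D3(BJ)/def2-SVP to M06-2X/6-31G(d)//B3LYP-D3(BJ)/def2-SVP, in electronic energy in the gas phase, raises the barrier, counted from the reactant at its lowest located minimum, by 9.2 kcal/mol. With the basis set changed, going from B3LYP-D3(BJ)/def2-SVP to M06-2X/def2-TZVP//B3LYP-D3(BJ)/def2-SVP, in electronic energy in the gas phase, raises the barrier, counted from the reactant at its lowest located minimum, by 8.7 kcal/mol. For the third single point, with that basis set kept and another functional in place, going from B3LYP-D3(BJ)/def2-SVP to ωB97M-V/def2-TZVP//B3LYP-D3(BJ)/def2-SVP, in electronic energy in the gas phase, raises the barrier, counted from the reactant at its lowest located minimum, by 7.0 kcal/mol. For the fourth, going from B3LYP-D3(BJ)/def2-SVP to ωB97X-D/def2-TZVP//B3LYP-D3(BJ)/def2-SVP, in electronic energy in the gas phase, raises the barrier, counted from the reactant at its lowest located minimum, by 6.6 kcal/mol.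

As for the barriers themselves, with the saddle point and the minima on both sides kept as optimised at B3LYP-D3(BJ)/def2-SVP, the barrier in electronic energy above the reactant at its lowest located minimum in the gas phase comes to 38.1 kcal/mol at B3LYP-D3(BJ)/def2-SVP, 47.3 kcal/mol at M06-2X/6-31G(d), 46.8 kcal/mol at M06-2X/def2-TZVP, 45.2 kcal/mol at ωB97M-V/def2-TZVP and 44.8 kcal/mol at ωB97X-D/def2-TZVP.

What separates the ketone from the ether? The calculation places them at a reaction energy of 10.3 kcal/mol in electronic energy between the separate, relaxed molecules of the two sides at B3LYP-D3(BJ)/def2-SVP in the gas phase. Single points on the same minima give a reaction energy of 12.4 kcal/mol in electronic energy between the separate, relaxed molecules of the two sides at M06-2X/6-31G(d)//B3LYP-D3(BJ)/def2-SVP in the gas phase and a reaction energy of 12.5 kcal/mol in electronic energy between the separate, relaxed molecules of the two sides at M06-2X/def2-TZVP//B3LYP-D3(BJ)/def2-SVP in the gas phase. The remaining two levels give a reaction energy of 9.2 kcal/mol in electronic energy between the separate, relaxed molecules of the two sides at ωB97M-V/def2-TZVP//B3LYP-D3(BJ)/def2-SVP in the gas phase and a reaction energy of 8.7 kcal/mol in electronic energy between the separate, relaxed molecules of the two sides at ωB97X-D/def2-TZVP//B3LYP-D3(BJ)/def2-SVP in the gas phase.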